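In `c1ccc([C@@H:5]2[CH:7]=[CH:9][CH2:1][N:3]=[N:6]2)nc1>>c1ccc(/[CH:5]=[CH:7]\[CH:9]=[CH2:1])nc1.[N:6]#[N:3]`, a pyridyl group sits on C5, joined through the pyridine carbon next to the pyridine nitrogen; C5 also carries one hydrogen and is a stereocentre as drawn, while C1, the other carbon that loses a nitrogen, is a methylene carbon. The step drawn here, read from left to right, is a retro-Diels-Alder loss of dinitrogen from a 3,6-dihydropyridazine to a diene. The reactant `[CH:9]1=[CH:7][C@@H:5](c2ccccn2)[N:6]=[N:3][CH2:1]1` holds a six-membered ring: C5 is bonded to N6 and C7, C7 and C9 share a double bond, C9 is bonded to C1, C1 to N3, and N3 and N6 share a double bond. In this step C5-N6 and C1-N3 break. N3-N6 becomes the triple bond of `N#N`. Along the carbon chain, C5-C7 rises to a double bond, C9-C1 rises to a double bond, and C7-C9 drops to a single bond. The product `[CH2:1]=[CH:9]/[CH:7]=[CH:5]\c1ccccn1` is an open-chain diene with a methylene end at C1 and the pyridyl group at C5, drawn cis to C9 across C5-C7. Barriers are heights above the reactant at its lowest located minimum; all barriers rest on electronic energies from B3LYP-D3(BJ)/def2-SVP; the geometries are those optimised in the gas phase, and a solvent model enters by single-point energies on them. For this step a barrier of 9.3 kcal/mol in the gas phase stands beside one of 10.8 kcal/mol in a conductor-like polarizable continuum model of acetonitrile: a change of +1.5 kcal/mol. Among the steps counted for the class, 345 in all, the shifts centre on a median of +1.9 kcal/mol, with eight of ten inside +0.8 kcal/mol to +2.3 kcal/mol; this step, itself counted, lies within that span. If a further step of this class is in question, the class's rule gives that step's barrier in the conductor-like model of acetonitrile as the one in the gas phase plus 1.9 kcal/mol, plus or minus 1.1 kcal/mol, the span's greatest distance from the median; the margin takes up the spread of the shift: how near a continuum model comes to a real solvent is another matter; more than half of the median shift is margin here (1.1 kcal/mol of 1.9 kcal/mol): the direction carries to a further step, the size much less so. For the step at hand, 9.3 kcal/mol plus 1.9 kcal/mol gives 11.2 kcal/mol, while the conductor-like model of acetonitrile gives 10.8 kcal/mol; the two lie 0.4 kcal/mol apart, inside the margin; with nothing added the gap would be 1.5 kcal/mol.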